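`C[C:7]1=[CH:6][CH:8]=[CH:4]C1.NC(=O)[CH:3]=[CH2:2]`

Six carbons make up the ring in which everything happens: C7, C6, C8 and C4 from the diene `CC1=CC=CC1`, and C3 and C2 from the alkene `C=CC(N)=O`. The labelled reaction is `C[C:7]1=[CH:6][CH:8]=[CH:4]C1.NC(=O)[CH:3]=[CH2:2]>>C[C@:7]12C[C@H:4]([CH:8]=[CH:6]1)[C@H:3](C(N)=O)[CH2:2]2`. C7-C2 forms and C4-C3 forms. C7-C6 and C8-C4 each drop to a single bond, C2-C3 drops to a single bond as well, and C6-C8 rises to a double bond. C7 carries the methyl group and C3 the amide group. The transition state is endo, with the alkene partner s-cis. The product `C[C@@]12C=C[C@@H](C1)[C@H](C(N)=O)C2` is bicyclic.

How high is the climb to that six-membered ring of reacting atoms? And what does a person mean who quotes one number for it? A convention is needed before any figure: unless something else is named, an energy here is an electronic energy at ωB97M-V/def2-TZVP on geometries from B3LYP-D3(BJ)/def2-SVP in the gas phase, and a barrier is counted from the separated molecules.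

On that footing the saddle point stands at a 13.3 kcal/mol barrier in electronic energy above the separated molecules at ωB97M-V/def2-TZVP//B3LYP-D3(BJ)/def2-SVP in the gas phase.

This is the bare energy of motionless nuclei. Zero-point energy is the vibrational energy that a molecule keeps even in its ground vibrational state. With that term included, the same saddle point shows a 15.3 kcal/mol barrier in electronic energy with zero-point energy above the separated molecules at ωB97M-V/def2-TZVP//B3LYP-D3(BJ)/def2-SVP in the gas phase. What does the thermal correction do? The next kind comes out as a 14.4 kcal/mol barrier in enthalpy above the separated molecules at ωB97M-V/def2-TZVP//B3LYP-D3(BJ)/def2-SVP in the gas phase. Then comes the step that matters to anyone thinking about two molecules meeting. At the level of the geometries, going from electronic energy to free energy (harmonic, 1 atm) at B3LYP-D3(BJ)/def2-SVP in the gas phase raises the barrier, counted from the separated molecules, by 15.4 kcal/mol. The refined energies lead to a 28.7 kcal/mol barrier in free energy (harmonic, 1 atm) above the separated molecules at ωB97M-V/def2-TZVP//B3LYP-D3(BJ)/def2-SVP in the gas phase. How are the softest vibrations handled? With the alternative treatment the calculation finds a 29.0 kcal/mol barrier in free energy (low modes after Grimme, 1 atm) above the separated molecules at ωB97M-V/def2-TZVP//B3LYP-D3(BJ)/def2-SVP in the gas phase. Which standard state is meant? Changing it leaves a 27.1 kcal/mol barrier in free energy (low modes after Grimme, 1 M) above the separated molecules at ωB97M-V/def2-TZVP//B3LYP-D3(BJ)/def2-SVP in the gas phase.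

From where else can the count begin, and how far apart do the two starting points lie? At the level of the geometries, counted from the complex of the two partners the barrier in electronic energy at B3LYP-D3(BJ)/def2-SVP in the gas phase is 5.9 kcal/mol higher than counted from the separated molecules. One caution: in a basis of this size each partner borrows the other's basis functions once the two are close, which lowers the complex and the transition state by a few kcal/mol against the separated molecules (basis-set superposition). Seen from that complex, the refined energies yield a 17.5 kcal/mol barrier in electronic energy above the complex of the two partners at ωB97M-V/def2-TZVP//B3LYP-D3(BJ)/def2-SVP in the gas phase. The free energy has its own value on this zero, namely a 20.8 kcal/mol barrier in free energy (low modes after Grimme, 1 M) above the complex of the two partners at ωB97M-V/def2-TZVP//B3LYP-D3(BJ)/def2-SVP in the gas phase.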